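A: Begin with what the forecaster could see. It had the drawn structures, the list of bonds that change, the level and the medium. It saw no energy and no geometry from the calculation.

B: Then give me the structures.

A: The reactant is `O=C1NCCCN1`, a six-membered ring holding a urea unit and three methylene groups. With labels the step reads `O=C1NC[CH2:2][CH2:8][NH:4]1>>O=C(NC[CH3:2])[NH+:4]=[CH-:8]`. C8 is the methylene carbon bonded to N4, and C2 is its carbon neighbour in the ring.

B: Which bonds have to go?

A: C8-C2 breaks, so the ring opens. C8-H8 breaks and C2-H8 forms, which makes C2 the methyl end of an ethyl chain. In the drawn product `[CH-:8]=[NH+:4]C(=O)NC[CH3:2]`, C8 keeps one hydrogen and carries a formal negative charge, next to a formal positive charge on N4.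

B: So H8 crosses the very bond that opens. How many atoms are in the reacting ring?

A: Three: C8, H8 and C2.

B: How did the forecaster get from there to a barrier?

A: The forecaster reasoned that a strong carbon-carbon single bond is cleaved in a ring that offers no relief on opening. It expected the hydrogen shift across the opening bond to be costly in so tight a geometry. It thought that the emerging C8 centre would get help only from the lone pair on N4. The forecaster thought that this lone pair would already be engaged with the carbonyl group. The barrier should therefore lie near a full carbon-carbon bond energy or somewhat below it, since the forecaster counted some compensation from the new C2-H8 bond and from N4.

B: And the look of the transition state?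

A: The forecaster judged the product to be a high-energy species. It expected a late transition state for that reason, one resembling the opened product. The C8-C2 gap should then be well stretched, and the forecaster pictured H8 roughly midway, with C8-H8 clearly elongated.

B: Now the geometry. What does the saddle point look like?

A: The calculation starts from C8-C2 measuring 1.53 Å at the reactant end of the path and C8-H8 measuring 1.10 Å. At the saddle point it gives lengths of 1.33 Å for C2-H8 and 1.26 Å for C8-H8 and 2.19 Å for C8-C2 at the transition state.

B: Where does H8 sit between its two carbons?

A: By the computed distances, C8-H8 at the transition state, 1.26 Å, is shorter than C2-H8, 1.33 Å.

B: Lengths are one gauge. What do the bond orders say?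

A: A convention is needed here: by bond order is meant the Wiberg bond order in the IAO basis, by charge the IAO charge, at B3LYP-D3(BJ)/def2-SVP. On that scale the calculation gives a C2-H8 bond order of 0.40 at the transition state, and the bond order of C8-H8 at the transition state, 0.53, and that of C8-C2, 0.49, are about the same.

B: Does N4 take part?

A: The calculation gives an N4-C8 bond order of 1.26 at the transition state.

B: How far along is the whole event?

A: Across the set, on average the three forming and breaking bonds stand at 46% of their change in bond order. As for the course of the path, the path has a single stage.

B: What moves in the imaginary mode?

A: The calculation finds a single imaginary frequency of 1060i cm-1. Within it, of the stretching of the three forming and breaking bonds in the imaginary mode, C2-H8 makes up 69%, and of the stretching of the three forming and breaking bonds in the imaginary mode, C8-C2 makes up 3%.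

B: Now the energy. On what footing?

A: For what comes next, energies are given in electronic energy at ωB97M-V/def2-TZVP//B3LYP-D3(BJ)/def2-SVP in the gas phase, unless something else is named, and a barrier is counted from the minimum at the reactant end of the path. The calculation gives a barrier of 88.6 kcal/mol in electronic energy above the minimum at the reactant end of the path at ωB97M-V/def2-TZVP//B3LYP-D3(BJ)/def2-SVP in the gas phase.

B: And the other end of the path?

A: There the calculation gives a reaction energy of 63.4 kcal/mol in electronic energy between the minima at the two ends of the path at ωB97M-V/def2-TZVP//B3LYP-D3(BJ)/def2-SVP in the gas phase.

B: Take the guesses one at a time. The height?

A: On the height, the blind forecast of 84.0 kcal/mol for the barrier in electronic energy above the minimum at the reactant end of the path at ωB97M-V/def2-TZVP//B3LYP-D3(BJ)/def2-SVP in the gas phase came out 4.6 kcal/mol too low.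

B: The character of the saddle point?

A: On that point, the blind forecast that the transition state would be late does not hold: this is a central transition state.

B: The opening carbon-carbon bond?

A: For that distance, the blind forecast of 2.15 Å for C8-C2 at the transition state came out 0.04 Å too short, which counts as a hit.

B: And the bond from C8 to the migrating hydrogen?

A: There, the forecast of 1.45 Å for C8-H8 came out 0.19 Å too long.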